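On seeing the structures, the forecaster thought that everything about them spoke for a difficult step. What is there to see? The reactant `N[C:4]1=[C:1](N)C[N:3](N)[C:6](=O)N1` is a six-membered ring. In it N3 carries an amino group and is bonded to the carbonyl carbon C6. C4 and C1 share a double bond as drawn, and each of them carries an amino group. The product `N[C@@:4]1([C@@:1]2(N)C[N:3]2N)N[C:6]1=O` holds two three-membered rings joined through C4-C1. To get there, N3-C6 breaks, C6-C4 forms and closes one small ring with the ring nitrogen that already links these two carbons, and N3-C1 forms and closes the other small ring with the methylene carbon. The four reacting atoms make up a four-membered ring at the transition state.

The forecaster reasoned that a stabilized amide bond would have to be given up and that the conjugation of the double bond with its amino groups would go as well. It reasoned that two small rings would be costly to build. The forecaster thought that the amino groups on C4 and C1 would help C4 to attack C6, and that the amino group on N3 would weaken the amide bond somewhat. These aids were expected to count for little against the cost. The barrier was therefore expected to be very large. The forecaster concluded that the transition state should lie toward the product side, with C6-C4 expected to be fairly short already and N3-C6 expected to be long.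

What has to be known to test this? The geometry of the saddle point comes before anything else. The calculation gives lengths of 1.49 Å for C6-C4 and 2.09 Å for N3-C1 and 2.14 Å for N3-C6 at the transition state. Where do these distances start and end? For the amide bond the calculation gives an N3-C6 distance of 1.39 Å at the reactant end of the path. For the two new bonds it gives a C6-C4 distance of 1.49 Å at the product end of the path and an N3-C1 distance of 1.49 Å.

Distances alone do not tell how much bonding is present, and a convention is needed for that: by bond order is meant the Wiberg bond order in the IAO basis, by charge the IAO charge. With it, the calculation gives a bond order of 0.84 for C6-C4 at the transition state, a bond order of 0.38 for N3-C1 and a bond order of 0.28 for N3-C6. How far along is each bond? C6-C4 stands at 94% of its change in bond order, N3-C6 stands at 75% of its change in bond order, and N3-C1 stands at 41% of its change in bond order. As a single figure, on average the three forming and breaking bonds stand at 70% of their change in bond order. What of the former double bond? The calculation gives a bond order of 0.99 for C4-C1.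

Which motion carries the molecule over the top? The saddle point has a single imaginary frequency of 290i cm-1. Of the stretching of the three forming and breaking bonds in the imaginary mode, N3-C6 makes up 84%. As for the course of the reaction, the path has a single stage, and along the path N3-C6 changes before N3-C1.

Does charge move while the amide bond opens? On the nitrogen the calculation gives a charge of -0.13 e on N3 at the reactant end of the path and a charge of -0.32 e on N3 at the transition state. On the carbon that receives it there is a charge of 0.02 e on C1 at the reactant end of the path and a charge of 0.17 e on C1 at the transition state.

Only now does the question of height arise, and it needs a convention too: unless something else is named, an energy here is an electronic energy at B3LYP-D3(BJ)/def2-SVP in the gas phase, and a barrier is counted from the minimum at the reactant end of the path. The calculation gives a barrier of 96.8 kcal/mol in electronic energy above the minimum at the reactant end of the path at B3LYP-D3(BJ)/def2-SVP in the gas phase. For the two ends it gives a reaction energy of 71.6 kcal/mol in electronic energy between the minima at the two ends of the path at B3LYP-D3(BJ)/def2-SVP in the gas phase.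

Now the verdicts, item by item. On the height: the blind forecast of 65.0 kcal/mol for the barrier in electronic energy above the minimum at the reactant end of the path at B3LYP-D3(BJ)/def2-SVP in the gas phase came out 31.8 kcal/mol too low. On the place of the saddle point: the blind forecast that the transition state would be late holds: the transition state is late. On the new carbon-carbon bond: the blind forecast of 2.05 Å for C6-C4 at the transition state came out 0.56 Å too long. On the amide bond: the forecast of 1.95 Å for N3-C6 came out 0.19 Å too short.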